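The groups on and next to the reacting atoms can be read from the reaction as drawn, `[CH3:8][OH:7].COC(=O)C[N:2]=[CH2:3]>>[CH2:8]=[O:7].COC(=O)C[NH:2][CH3:3]`. As drawn, from left to right, this step is an uncatalysed transfer of two hydrogens from an alcohol to an imine. The alcohol `[CH3:8][OH:7]` has a single carbon, C8, bonded to O7 and to three hydrogens, with H8 as the one of the three that takes part. No substituent other than hydrogen stands on C8, and O7 bears H7 as its one further partner. In the imine `[CH2:3]=[N:2]CC(=O)OC`, N2 and C3 are joined by a double bond. C3 is a methylene end, bearing two hydrogens and no other group. N2 bears no hydrogen. Its remaining substituent is a methylene carbon that links it to the ester group, a methyl ester, so that one carbon lies between N2 and the carbonyl carbon of that ester. None of the ester's atoms carries a label, and none of its bonds is among those that change. As drawn, H8 passes from C8 to C3 and H7 from O7 to N2: one hydrogen travels from carbon to carbon, the other from oxygen to nitrogen. On the alcohol side, H8-C8 breaks, O7-H7 breaks, and C8-O7 rises to a double bond, which leaves C8 with two hydrogens and O7 with none in `[CH2:8]=[O:7]`. On the imine side, H8-C3 forms, H7-N2 forms, and C3-N2 drops to a single bond, which makes C3 a methyl carbon and gives N2 a hydrogen between two carbons in the secondary amine `CNCC(=O)OC`. On geometries from B3LYP-D3(BJ)/def2-SVP throughout: electronic energies in the gas phase, with barriers from the separated molecules. Between B3LYP/def2-SVP and B3LYP-D3(BJ)/def2-SVP this step's barrier moves by -6.3 kcal/mol: from 21.5 kcal/mol to 15.2 kcal/mol. Among the 50 steps of its class computed alike the median move is -6.8 kcal/mol; between -8.9 kcal/mol and -5.6 kcal/mol lie eight of ten: this step lies inside that span. What to allow for on a next step of this class computed alike: 2.1 kcal/mol around the barrier at B3LYP/def2-SVP with the class's median added, as in eight of ten or more of these steps. This step's own sum, 14.7 kcal/mol, misses its barrier at B3LYP-D3(BJ)/def2-SVP by 0.5 kcal/mol: within the allowance; taken as it is, the barrier at B3LYP/def2-SVP misses that at B3LYP-D3(BJ)/def2-SVP by 6.3 kcal/mol; this step is itself among the 50 steps counted. This step's barrier is better taken from ωB97M-V/def2-TZVP, which on the same geometries gives 27.5 kcal/mol.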